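`COC(=O)[C:7]1=[CH:9][CH:5]=[CH:2]C1.C[CH:8]=[O:4]>>COC(=O)[C@:7]12C[C@H:2]([CH:5]=[CH:9]1)[O:4][C@H:8]2C`

`COC(=O)[C:7]1=[CH:9][CH:5]=[CH:2]C1.FC(F)(F)[CH:8]=[O:4]>>COC(=O)[C@@:7]12C[C@@H:2]([CH:5]=[CH:9]1)[O:4][C@@H:8]2C(F)(F)F`

Read from left to right, both reactions drawn here are of one class: each is a hetero-Diels-Alder reaction of a diene with a heterodienophile.

In the methyl member and the trifluoromethyl member alike, the diene is one and the same molecule: a methyl ester of cyclopentadiene. Its five-membered ring holds the double bonds C7-C9 and C5-C2, the single bond C9-C5 between them, and a methylene carbon that joins C2 to C7. The ester group stands on C7, and the two ends of the diene are C7 and C2. The partner in each member is an aldehyde, whose carbonyl group, C8-O4, serves as the heterodienophile. Two bonds form in both reactions, C7-C8 and C2-O4, and none breaks. C7-C9 drops to a single bond, C5-C2 drops to a single bond, C8-O4 drops to a single bond, and C9-C5 rises to a double bond. The one group that is changed is the substituent on C8: a methyl group on acetaldehyde in the methyl member, a trifluoromethyl group on trifluoroacetaldehyde in the trifluoromethyl member. C8 gains the bond to C7, so the changed group sits directly on a reacting atom, and it and the ester group stand on the two atoms of the new C7-C8 bond. Each product is bicyclic: a six-membered ring of C7, C9, C5, C2, O4 and C8 contains the double bond C9-C5 and the ring oxygen O4, and the methylene carbon bridges C7 and C2. The ester group remains on the bridgehead C7, and C8, bonded to O4, bears the changed group.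

Which barrier is the lower is said only for gaps over 1.0 kcal/mol; for either member a barrier is the height above the separated molecules; the geometries come from B3LYP-D3(BJ)/def2-SVP for both levels; every barrier below is an electronic energy in the gas phase. Each member's transition state is the exo one; the endo paths are not compared here.

At B3LYP-D3(BJ)/def2-SVP, the methyl member has a barrier of 19.3 kcal/mol and the trifluoromethyl member one of 10.0 kcal/mol, a gap of 9.3 kcal/mol with the trifluoromethyl member as the lower.

The barriers at B3LYP-D3(BJ)/def2-TZVP are 23.5 kcal/mol for the methyl member and 16.4 kcal/mol for the trifluoromethyl member; between the two lies a gap of 7.1 kcal/mol, the trifluoromethyl member being the lower.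

The methyl member's barrier moves by +4.2 kcal/mol from B3LYP-D3(BJ)/def2-SVP to B3LYP-D3(BJ)/def2-TZVP, the trifluoromethyl member's by +6.4 kcal/mol; the gap between the two, counted as the trifluoromethyl member's barrier less the methyl member's, changes from -9.3 kcal/mol to -7.1 kcal/mol, by 2.2 kcal/mol.

Over 509 counted pairs, made of 516 reactions of this class, by size, the median move is 3.8 kcal/mol for a barrier and 0.3 kcal/mol for a gap, and eight gaps of ten move by 0.9 kcal/mol or less; 357 of the pairs have a gap that is called at B3LYP-D3(BJ)/def2-SVP: at B3LYP-D3(BJ)/def2-TZVP the order is kept in 334 of these, turned round in 1 and too close to call in 22; this pair is among those counted.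

Turning to a further pair of the class, carry the gap over from B3LYP-D3(BJ)/def2-SVP to B3LYP-D3(BJ)/def2-TZVP unchanged and allow 0.9 kcal/mol, which covers eight cases of ten; a barrier by itself moves by 3.8 kcal/mol in the median, at least twice as far as a gap (0.3 kcal/mol); none of these numbers says how accurate either level is.

Here the gap moves by 2.2 kcal/mol and so lies beyond the 0.9 kcal/mol that eight of ten keep; the order of the two holds, with the trifluoromethyl member the lower at B3LYP-D3(BJ)/def2-SVP as at B3LYP-D3(BJ)/def2-TZVP.

How often such an estimate holds was counted on some computed cases of the class; for further cases it may hold less often.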